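For the step `CC[C@:4]1(c2ccc(Br)cc2)[CH2:2][C:8](=O)[O:1]1>>CC[C:4](c1ccc(Br)cc1)=[O:1].O=[C:8]=[CH2:2]`, how far along its path does the saddle point lie, and where does that place this step among the steps of its class?

Two bonds have to be broken and two raised to double bonds: C2-C4 breaks and O1-C8 breaks, while C2-C8 rises to a double bond and C4-O1 rises to a double bond. The reactant is `CC[C@]1(c2ccc(Br)cc2)CC(=O)O1`, and the two products are `CCC(=O)c1ccc(Br)cc1` and `C=C=O`. The step drawn here, read from left to right, is a [2+2] cycloreversion of a beta-lactone to a ketene and a carbonyl compound.

The ring of the reactant has four atoms, three of carbon and one of oxygen. Read round with the labels, O1 is bonded to C4, C4 to C2, C2 to C8, and C8 back to O1. The two breaking bonds, C2-C4 and O1-C8, share no atom, so the four labelled atoms part into two pairs: C4 stays with O1, and C2 stays with C8.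

C4 carries no hydrogen. Beyond its two ring bonds it bears an ethyl group and a para-bromophenyl group, and it is the stereocentre of the reactant as drawn. Both groups stay on C4 in the ketone, where C4 is the carbonyl carbon and O1 the carbonyl oxygen. C4 is no stereocentre in that product.

C2 is a methylene group with its two hydrogens and bears no other substituent. In the reactant it stands between C4 and C8, and in the ketene it is the methylene end, bonded to C8 alone.

C8 is the carbonyl carbon of the lactone. It bears a doubly bonded oxygen outside the ring, and that oxygen stays on C8 and becomes the oxygen of the ketene. O1 is the ring oxygen, singly bonded to C4 and to C8 in the reactant, and bonded to C4 alone in the ketone.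

The bromine stands on the aromatic ring, para to the carbon attached to C4, two bonds or more away from every labelled atom. No hydrogen moves between atoms in this step, and no formal charge is drawn on any of the three species.

Counted from the minimum at the reactant end of the path, the energies are electronic, at B3LYP-D3(BJ)/def2-SVP in the gas phase; how far a bond has come is measured by the share made of its change in Wiberg bond order from end to end of the path. The barrier comes to 47.9 kcal/mol, the reaction energy to +21.2 kcal/mol. The saddle point has C2-C4 at 2.43 Å (bond order 0.28) and O1-C8 at 1.61 Å (bond order 0.61). At the saddle point the two breaking bonds have come 56% of their way on the mean; its class, 143 steps computed alike, has a median of 62%, with eight of ten from 55% to 68%: this step lies at the lower edge of that span, within a point of its end. Halved at the median of their reaction energies, +25.4 kcal/mol, these steps show a median of 57% at the saddle points of the less uphill half and of 65% in the other half: in this class the bonds have come less far at the saddle points of the less uphill steps; this step is of the less uphill half. Its class beside two others computed alike, in the order of their median reaction energies; each gives that median and the median of how far the bonds have come at the saddle points: 166 steps of the kind an intramolecular Diels-Alder reaction: -36.3 kcal/mol, 35%; 2,117 steps of the kind a Claisen-type [3,3]-sigmatropic rearrangement of an allyl vinyl or allyl aryl ether, sulfide or amine: -16.3 kcal/mol, 44%; this step's own class, 143 steps: +25.4 kcal/mol, 62%. In this step's class the bonds have come within 7 points of the class's median in eight of ten or more of the steps: so much to allow for on a next step of the class; less far the less uphill that next step is.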